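When `[CH2-][N+]#Cc1ccccc1` meets `C#CCC(F)F`, which alkyne carbon ends up bonded to which carbon of its partner?

Start with the atoms. In `c1ccc([C:4]#[N+:7][CH2-:3])cc1`, C4 carries the phenyl ring and is joined to N7, and N7 is joined to the methylene carbon C3. N7 bears a formal positive charge and C3 a formal negative one. In `FC(F)C[C:6]#[CH:2]`, C6 carries the difluoroethyl group, while C2 is the terminal carbon with its hydrogen. C3 and C4 are the two ends that must each find an alkyne carbon, and there are two ways of pairing them. Each product is drawn with a five-membered ring.

What does the one pairing make? It is `c1ccc([C:4]#[N+:7][CH2-:3])cc1.FC(F)C[C:6]#[CH:2]>>FC(F)C[C:6]1=[CH:2][CH2:3][N:7]=[C:4]1c1ccccc1`, the substituted carbon at substituted carbon path. Here C4-C6 forms and C3-C2 forms. The carbon with the phenyl ring and the carbon with the difluoroethyl group become direct neighbours in the ring, and C3 ends up between N7 and C2.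

What does the other pairing make? It is `c1ccc([C:4]#[N+:7][CH2-:3])cc1.FC(F)C[C:6]#[CH:2]>>FC(F)C[C:6]1=[CH:2][C:4](c2ccccc2)=[N:7][CH2:3]1`, the substituted carbon at unsubstituted carbon path. Here C4-C2 forms and C3-C6 forms. The terminal carbon C2 now stands between the two substituted ring carbons, and C3 ends up between N7 and C6. In both products C6-C2, a triple bond in the alkyne, is drawn double, and so is C4-N7, a triple bond in its partner.

How high is the transition state on each path? What follows is electronic energy at ωB97M-V/def2-TZVP on geometries from B3LYP-D3(BJ)/def2-SVP in the gas phase wherever nothing else is named, with each barrier counted from the separated molecules. In the calculation, the barrier in electronic energy above the separated molecules at ωB97M-V/def2-TZVP//B3LYP-D3(BJ)/def2-SVP in the gas phase on the substituted carbon at substituted carbon path, 7.4 kcal/mol, and that on the substituted carbon at unsubstituted carbon path, 8.0 kcal/mol, are about the same. Stated as a gap, the barrier in electronic energy above the separated molecules at ωB97M-V/def2-TZVP//B3LYP-D3(BJ)/def2-SVP in the gas phase of the substituted carbon at unsubstituted carbon path and that of the substituted carbon at substituted carbon path lie 0.6 kcal/mol apart, which counts as about the same.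

Does that gap name a path? The substituted carbon at substituted carbon path and the substituted carbon at unsubstituted carbon path lie too close to name a winner.

What do the two ring products come to, measured against the starting molecules? The calculation has it that the reaction energy in electronic energy between the separate, relaxed molecules of the two sides at ωB97M-V/def2-TZVP//B3LYP-D3(BJ)/def2-SVP in the gas phase on the substituted carbon at substituted carbon path, -95.4 kcal/mol, is higher than that on the substituted carbon at unsubstituted carbon path, -97.2 kcal/mol.

What do the two transition states look like from the inside? Bond orders are Wiberg bond orders in the IAO basis and charges are IAO charges, at B3LYP-D3(BJ)/def2-SVP. For their place along the path, the transition state is early in both paths.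

Does one new bond run ahead of the other within a path? Take the two pairings in turn. At the transition state of the substituted carbon at substituted carbon path, C3-C2 and C4-C6 are about equally far along. Likewise, at the transition state of the substituted carbon at unsubstituted carbon path, C3-C6 and C4-C2 are about equally far along.

Do the paths part on any of the broader measures of progress and charge? The two paths are about the same in the mean share of their change in bond order that the two forming bonds have made, the charge on C4 and the synchronicity, all at the transition state.

Where, then, do the charges stand on the three carbons that are making new bonds to each other's partners? Each path pairs these atoms differently, and the comparison has to be read with the pairing in view. In the one pairing, C3 is bonding to C2, and C6 is bonding to C4. That transition state carries -0.23 e on C3 at the transition state of the substituted carbon at substituted carbon path, -0.26 e on C2 and -0.06 e on C6.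

In the other pairing, C3 is bonding to C6, and C2 is bonding to C4. The optimised structure there has -0.25 e on C3 at the transition state of the substituted carbon at unsubstituted carbon path, -0.23 e on C2 and -0.08 e on C6.

One question remains: what do the same two transition states give with the method that produced their geometries? The barrier in electronic energy above the separated molecules at B3LYP-D3(BJ)/def2-SVP in the gas phase on the substituted carbon at substituted carbon path, 4.7 kcal/mol, and that on the substituted carbon at unsubstituted carbon path, 5.2 kcal/mol, are about the same.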